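The forecaster had the drawn reaction and the list of bonds that change, and it had no number from any calculation. The reaction on the page is `C[Si](C)(C)[C:5]1=[C:3](Cl)[CH2:2][O:1][C:6](=O)[CH2:8]1>>C[Si](C)(C)[C:5]([C:3](Cl)=[CH2:2])=[CH2:8].O=[C:6]=[O:1]`. The step drawn here, read from left to right, is a retro-hetero-Diels-Alder loss of carbon dioxide from a 3,6-dihydro-2-pyranone to a diene.

Take the drawing atom by atom. The ring has six members: O1, C2, C3, C5, C8 and C6. C6 is the carbonyl carbon, C3 carries the chlorine and C5 carries the trimethylsilyl group. The ring double bond is C5-C3. C5 carries C8 and C3 carries C2, so the two bonds that break, C8-C6 and C2-O1, each stand one atom away from that double bond. C8-C5 and C3-C2 rise to double bonds, C5-C3 drops to a single bond, and O1 and C6 leave as carbon dioxide, with O1-C6 gaining double-bond character. What remains is a diene with the chlorine on C3 and the silyl group on C5.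

From these structures the forecaster reasoned that carbon dioxide is a very stable small molecule to release. It reasoned that the step should have a strong driving force. The forecaster thought the chlorine and the silyl group should help too, and that both effects should bring the barrier down somewhat. The forecaster judged C2-O1 to be the weaker and more polar bond, and it expected that bond to be the longer of the two at the transition state. The forecaster concluded that both bonds would be stretched but unbroken there, and that the transition state would be central. The forecaster guessed a figure for the barrier and a length for each of those two bonds.

The energy comes first, since a chemist planning this step wants to see the climb. Barriers are counted from the reactant at its lowest located minimum; unless something else is named they are given in electronic energy, in the gas phase, at ωB97M-V/def2-TZVP//B3LYP-D3(BJ)/def2-SVP. On the geometries optimised at B3LYP-D3(BJ)/def2-SVP, the saddle point's and those of the minima on both sides, the barrier in electronic energy above the reactant at its lowest located minimum in the gas phase comes to 41.3 kcal/mol at B3LYP-D3(BJ)/def2-SVP, 49.0 kcal/mol at M06-2X/def2-TZVP, 45.4 kcal/mol at ωB97X-D/6-311+G(d,p), 46.7 kcal/mol at ωB97X-D/def2-TZVP and 47.1 kcal/mol at ωB97M-V/def2-TZVP. The blind forecast of 38.0 kcal/mol for the barrier in electronic energy above the reactant at its lowest located minimum at ωB97M-V/def2-TZVP//B3LYP-D3(BJ)/def2-SVP in the gas phase came out 9.1 kcal/mol too low.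

The medium is the next question. Going from the gas phase to a conductor-like polarizable continuum model of acetonitrile at B3LYP-D3(BJ)/def2-SVP, in electronic energy, lowers the barrier, counted from the reactant at its lowest located minimum, by 1.7 kcal/mol. Going from the gas phase to a conductor-like polarizable continuum model of toluene at B3LYP-D3(BJ)/def2-SVP, in electronic energy, moves the barrier, counted from the reactant at its lowest located minimum, by 0.8 kcal/mol, which counts as about the same.

Now to the two bonds that have to go, starting with the carbon-carbon one. The optimised structures have C8-C6 at 1.52 Å at the reactant end of the path and C8-C6 at 1.75 Å at the transition state. The forecast of 2.02 Å for C8-C6 came out 0.27 Å too long.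

The carbon-oxygen bond on the other side of the ring is the next to check. Here the structures have C2-O1 at 1.42 Å at the reactant end of the path and C2-O1 at 2.18 Å at the transition state. The forecast of 2.12 Å for C2-O1 came out 0.06 Å too short, which counts as a hit.

Lengths are one measure, and bond orders are the other. The charges are IAO charges and the bond orders are of Wiberg's kind, in the IAO basis, at B3LYP-D3(BJ)/def2-SVP. For the two breaking bonds, the bond order of C2-O1 at the transition state, 0.30, is smaller than that of C8-C6, 0.63. C8-C6 stands at 35% of its change in bond order at the transition state, while C2-O1 stands at 69% of its change in bond order. On average the two breaking bonds stand at 52% of their change in bond order. The step shows a synchronicity of 0.67 at the transition state. Among the bonds that gain order, the saddle point has a bond order of 1.27 for C8-C5 at the transition state, a bond order of 1.48 for C3-C2 and a bond order of 1.50 for O1-C6. The drawn ring double bond shows a bond order of 1.38 for C5-C3. The path runs in one stage, and along the path C2-O1 changes before C8-C6. For the position of the saddle point on that path, the blind forecast that the transition state would be central holds: the saddle point is central.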